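`[CH2:7]=[O+:2][O-:6].CC(C)(C)[CH:8]=[CH2:9]>>CC(C)(C)[CH:8]1[CH2:7][O:2][O:6][CH2:9]1`

`[CH2:7]=[O+:2][O-:6].N#Cc1ccc([CH:8]=[CH2:9])cc1>>N#Cc1ccc([CH:8]2[CH2:7][O:2][O:6][CH2:9]2)cc1`

The pair shown is made of two reactions of a single class: from left to right as drawn, a 1,3-dipolar cycloaddition of a carbonyl oxide to an alkene each time.

Same in both, the tert-butyl member and the 4-cyanophenyl member: the left-hand side holds the carbonyl oxide `[CH2:7]=[O+:2][O-:6]`, with a double bond C7-O2, the positive charge on O2 and the negative charge on O6. Beside it stands an alkene with a double bond C8-C9, and C9 is a methylene end. The right-hand side of each is one neutral molecule with a five-membered ring that contains two neighbouring oxygen atoms. Read around that ring, the atoms run C8, C7, O2, O6, C9 and back to C8. Two bonds are new on the right-hand side: C7-C8 forms, and O6-C9 forms. Both double bonds are gone: C7-O2 drops to a single bond, and C8-C9 drops to a single bond. The charges on O2 and O6 are gone as well. The one changed group is the one on C8: tert-butyl in the tert-butyl member, 4-cyanophenyl in the 4-cyanophenyl member. On each side it sits directly on C8, an atom whose bonds change. The cyano group stands further off, on the benzene ring position opposite the bond to C8.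

For both members the reaction energy is taken between the separate, relaxed molecules of the two sides, right-hand side less left-hand side; neither the kind of energy nor the level changes: each number is an electronic reaction energy at B3LYP-D3(BJ)/def2-SVP; structures are not part of the comparison: reactants and products are the gas-phase ones in both media; which member has the lower, that is the more negative, reaction energy is said only for differences above 1.0 kcal/mol.

The tert-butyl member's reaction energy in the gas phase amounts to -66.7 kcal/mol, the 4-cyanophenyl member's to -64.3 kcal/mol: a difference of 2.4 kcal/mol, and the tert-butyl member lies lower.

Taken in a conductor-like polarizable continuum model of toluene, the reaction energy is -64.8 kcal/mol in the tert-butyl member's case and -62.1 kcal/mol in the 4-cyanophenyl member's: the tert-butyl member is lower in reaction energy by 2.7 kcal/mol.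

The difference, the 4-cyanophenyl member's reaction energy less the tert-butyl member's, is what a formal exchange would cost or give: the 4-cyanophenyl member's reaction forwards together with the tert-butyl member's backwards.

As the medium changes, the tert-butyl member's reaction energy shifts by +1.9 kcal/mol, the 4-cyanophenyl member's by +2.2 kcal/mol; the difference reads +2.4 kcal/mol in the gas phase and +2.7 kcal/mol in the conductor-like model of toluene and so changes by 0.3 kcal/mol.

For this class the count runs over 196 pairs, which draw on 175 reactions: this change of medium shifts a reaction energy by 2.3 kcal/mol and the difference within a pair by 0.3 kcal/mol, median sizes; in eight pairs out of ten the difference changes by at most 0.6 kcal/mol; a lower member is named in the gas phase in 136 pairs; in the conductor-like model of toluene that member stays lower in 130, gives way in none, and the call is too close in 6; this pair was itself counted.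

For a pair of the class that was not counted, the difference in the gas phase serves as the estimate in the conductor-like model of toluene, to within 0.6 kcal/mol eight times out of ten; of the 136 ranked pairs the ranking survives in 130; for a single reaction energy the median shift is 2.3 kcal/mol, two times the difference's 0.3 kcal/mol or more; whether the continuum model is right in itself, these counts do not say.

Carried over unchanged, this pair's difference would be off by 0.3 kcal/mol, within the 0.6 kcal/mol allowed; in the gas phase as in the conductor-like model of toluene, the lower reaction energy belongs to the tert-butyl member.

How often such an estimate holds was counted on some computed cases of the class; for further cases it may hold less often.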